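How high is the barrier of this step, and which of its numbers do I quote?

Let us begin with the groups around the reacting atoms in `Cl/[CH:1]=[CH:3]/[CH:7]=[CH2:8].CC[C:4](C=O)=[CH2:6]>>CC[C@@:4]1(C=O)[CH2:8][CH:7]=[CH:3][C@H:1](Cl)[CH2:6]1`. C1 carries a chlorine, and C8 is a methylene end. C4 carries a formyl group and an ethyl group, and C6 is a methylene end too. Two bonds form, C8-C4 and C1-C6, and a ring of six atoms closes. C3-C1, C8-C7 and C4-C6 each drop to a single bond, and C7-C3 rises to a double bond.

The step drawn here, read from left to right, is a Diels-Alder reaction.

The forecaster reasoned that the formyl group would drive the step by lowering the frontier orbital energy of its alkene. It expected the ethyl group to raise the barrier because the new C8-C4 bond would form at a fully substituted carbon. The forecaster reasoned that the reaction energy would be strongly negative because two pi bonds would turn into two sigma bonds. It expected the new quaternary carbon and the lost conjugation of the aldehyde to temper that gain.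

Now for the height. The setting, unless another is named: electronic energy, ωB97M-V/def2-TZVP//B3LYP-D3(BJ)/def2-SVP, the gas phase, with a barrier measured from the separated molecules. The calculation gives a 19.9 kcal/mol barrier at ωB97M-V/def2-TZVP//B3LYP-D3(BJ)/def2-SVP in the gas phase, in electronic energy, above the separated molecules. The blind forecast of 26.0 kcal/mol for the barrier in electronic energy above the separated molecules at ωB97M-V/def2-TZVP//B3LYP-D3(BJ)/def2-SVP in the gas phase turned out 6.1 kcal/mol too high.

That is one number among several for the same saddle point. Zero-point energy comes next, with a 21.6 kcal/mol barrier at ωB97M-V/def2-TZVP//B3LYP-D3(BJ)/def2-SVP in the gas phase, in electronic energy with zero-point energy, above the separated molecules. Enthalpy gives a 20.8 kcal/mol barrier at ωB97M-V/def2-TZVP//B3LYP-D3(BJ)/def2-SVP in the gas phase, in enthalpy, above the separated molecules. Free energy gives a 35.0 kcal/mol barrier at ωB97M-V/def2-TZVP//B3LYP-D3(BJ)/def2-SVP in the gas phase, in free energy (harmonic, 1 atm), above the separated molecules.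

The treatment of low modes after Grimme gives each vibration an entropy between that of a harmonic oscillator and that of a free rotor, closer to the rotor the softer the vibration, while zero-point energy and enthalpy stay harmonic. With it we reach a 35.5 kcal/mol barrier at ωB97M-V/def2-TZVP//B3LYP-D3(BJ)/def2-SVP in the gas phase, in free energy (low modes after Grimme, 1 atm), above the separated molecules.

The standard state is the next choice. At one molar we have a 33.2 kcal/mol barrier at ωB97M-V/def2-TZVP//B3LYP-D3(BJ)/def2-SVP in the gas phase, in free energy (harmonic, 1 M), above the separated molecules, and with the low modes treated as well, a 33.6 kcal/mol barrier at ωB97M-V/def2-TZVP//B3LYP-D3(BJ)/def2-SVP in the gas phase, in free energy (low modes after Grimme, 1 M), above the separated molecules.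

Then ask where the count starts. The two partners can also form a complex, and from there we find an 18.8 kcal/mol barrier at ωB97M-V/def2-TZVP//B3LYP-D3(BJ)/def2-SVP in the gas phase, in electronic energy, above the complex of the two partners. The same zero in free energy gives a 23.3 kcal/mol barrier at ωB97M-V/def2-TZVP//B3LYP-D3(BJ)/def2-SVP in the gas phase, in free energy (harmonic, 1 M), above the complex of the two partners.

Finally, consider where the step leads. The step closes with a -39.5 kcal/mol reaction energy at ωB97M-V/def2-TZVP//B3LYP-D3(BJ)/def2-SVP in the gas phase, in electronic energy, between the minima at the two ends of the path. Beside it stands a -35.3 kcal/mol reaction energy at B3LYP-D3(BJ)/def2-SVP in the gas phase, in electronic energy, between the minima at the two ends of the path. Next comes a -43.9 kcal/mol reaction energy at ωB97M-V/def2-TZVP//B3LYP-D3(BJ)/def2-SVP in the gas phase, in electronic energy, between the separate, relaxed molecules of the two sides. The blind forecast of -36.0 kcal/mol for the reaction energy in electronic energy between the separate, relaxed molecules of the two sides at ωB97M-V/def2-TZVP//B3LYP-D3(BJ)/def2-SVP in the gas phase turned out 7.9 kcal/mol too high.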